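Here is the step, and take a moment with it: `Br[c:10]1[n:9][n:2][cH:7][n:6][n:11]1.C[C:3]#[CH:1]>>C[C:3]1=[CH:1][C@:10]2(Br)[N:9]=[N:2][C@H:7]1[N:6]=[N:11]2`. The forecaster thought first of a ring made electron-poor by its four nitrogens and by the bromine on C10. Electrons should run from the triple bond into that ring. The step drawn here, read from left to right, is a Diels-Alder reaction of an azine with an alkyne. Partner A is `Br[c:10]1[n:9][n:2][cH:7][n:6][n:11]1`, which bears N2, N6, C7, N9, C10 and N11, and partner B is `[CH:1]#[C:3]C`, which bears C1 and C3.

What can you read off the drawing? C10 bears the bromine and C7 a hydrogen, and the two stand opposite each other in the ring. C1 is the alkyne end with its hydrogen, and C3 bears the methyl group. C10-C1 and C7-C3 form as the two new bonds.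

Which pairing should be the stronger one? The forecaster reasoned that C1 would be the nucleophilic end of the triple bond and that C3 would be the less reactive end. It argued that bromine would make C10 the more electrophilic ring carbon. From that pairing one would expect C10-C1 to be the shorter bond at the saddle point, with C7-C3 lagging behind it.

Where should the saddle sit? The forecaster expected an early transition state with long new bonds and a mildly distorted ring, because a large release of energy should pull the saddle toward the reactants. And the climb? The forecaster expected a small orbital gap to ease it and expected the bending of the alkyne and the pyramidalizing of the ring carbons to cost energy.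

Now open the calculation and go to the saddle point, which has a single imaginary frequency of 486i cm-1. On one side of the ring you find C10-C1 measuring 2.15 Å at the transition state. The forecast of 2.20 Å for C10-C1 proved 0.05 Å too long, which counts as a hit. On the other side you find C7-C3 measuring 2.19 Å. The forecast of 2.38 Å for C7-C3 proved 0.19 Å too long. C10-C1 at the transition state, 2.15 Å, is shorter than C7-C3, 2.19 Å. For comparison, the path ends with C10-C1 measuring 1.49 Å at the product end of the path and C7-C3 measuring 1.50 Å.

How far have the new bonds come? The bond orders are of Wiberg's kind, in the IAO basis and the charges are IAO charges, at B3LYP-D3(BJ)/def2-SVP. You can read a bond order of 0.34 for C10-C1 at the transition state and a bond order of 0.31 for C7-C3. Inside the ring the picture is a bond order of 1.59 for N11-N6 and a bond order of 1.59 for N9-N2. On average the two forming bonds stand at 32% of their change in bond order. The path runs in one stage, with a synchronicity of 0.97 at the transition state. As to the place of the saddle on that path, the blind forecast that the transition state would be early holds: the transition state is early.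

What remains is the energy, and you should fix the ground rules for it now. What follows is electronic energy at ωB97M-V/def2-TZVP on geometries from B3LYP-D3(BJ)/def2-SVP in the gas phase, with each barrier counted from the separated molecules, wherever nothing else is named. Begin with the cost of reaching the saddle geometry. The electronic distortion energy of partner A at B3LYP-D3(BJ)/def2-SVP in the gas phase, 20.1 kcal/mol, is larger than that of partner B, 10.5 kcal/mol. Between the two bent shapes the calculation has an electronic interaction energy of -17.2 kcal/mol between the two distorted partners at the transition state at B3LYP-D3(BJ)/def2-SVP in the gas phase. Across the whole step stands a reaction energy that comes to -40.0 kcal/mol in electronic energy between the separate, relaxed molecules of the two sides at ωB97M-V/def2-TZVP//B3LYP-D3(BJ)/def2-SVP in the gas phase. So how high is the climb? The first figure for it is a 13.5 kcal/mol barrier in electronic energy above the separated molecules at B3LYP-D3(BJ)/def2-SVP in the gas phase. The second figure is a 17.0 kcal/mol barrier in electronic energy above the separated molecules at ωB97M-V/def2-TZVP//B3LYP-D3(BJ)/def2-SVP in the gas phase. The blind forecast of 18.0 kcal/mol for the barrier in electronic energy above the separated molecules at ωB97M-V/def2-TZVP//B3LYP-D3(BJ)/def2-SVP in the gas phase proved 1.0 kcal/mol too high, which counts as a hit.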